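At the reactant end two molecules lie side by side as a complex: `FC(F)(F)[C:8]#[N+:9][O-:2]` and `C[C:5](F)=[CH2:6]`. In one of them O2, N9 and C8 stand in a row, O2 with a formal negative charge, N9 with a formal positive one, and C8 holding the trifluoromethyl group. In the other, C5 bears a methyl group and a fluorine, and C6 is a methylene end.

The product is `C[C@@:5]1(F)[O:2][N:9]=[C:8](C(F)(F)F)[CH2:6]1`. Read against the starting structures, it has two new bonds. C8-C6 forms, and O2-C5 forms. With them a ring of five atoms closes, made of O2, N9, C8, C6 and C5. Within that ring C8-N9 drops to a double bond and C6-C5 drops to a single bond.

Three questions are open. Where on the path does the transition state lie? How high is it? Do the two new bonds come in together or one after the other?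

Two conventions come in ahead of any number. For the bonds, the charges are IAO charges and the bond orders are of Wiberg's kind, in the IAO basis. For the heights, energies are given in electronic energy at B3LYP-D3(BJ)/def2-SVP in the gas phase, unless something else is named, and a barrier is counted from the complex of the two partners.

Where does the top of the climb stand? The things to look at there are the two gaps across which the ring is to close, from C8 to C6 and from O2 to C5. In the calculation, 23% into the stretch of the path in which the bonds change, the electronic energy at B3LYP-D3(BJ)/def2-SVP in the gas phase stands at 13.6 kcal/mol above the complex of the two partners; C8-C6 is 2.20 Å long (bond order 0.28), O2-C5 is 2.58 Å long (0.14). On where the saddle point sits, the transition state lies at 23% of the stretch of the path in which the bonds change.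

How high is it, then? The path's own top corresponds to a barrier of 13.6 kcal/mol in electronic energy above the complex of the two partners at B3LYP-D3(BJ)/def2-SVP in the gas phase. A second energy on the same geometry gives a barrier of 16.4 kcal/mol in electronic energy above the complex of the two partners at ωB97M-V/def2-TZVP//B3LYP-D3(BJ)/def2-SVP in the gas phase.

What do the same two contacts look like on the product side of the path? The carbon-carbon contact and the carbon-oxygen contact are again the places to watch, each by its length and its bond order, and the energy beside them. The computed path shows that 74% into the stretch of the path in which the bonds change, the electronic energy at B3LYP-D3(BJ)/def2-SVP in the gas phase stands at 21.3 kcal/mol below the complex of the two partners; C8-C6 is 1.57 Å long (bond order 0.95), O2-C5 is 1.98 Å long (0.59).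

That leaves the question of sequence. Each new bond has a place on the path at which its change reaches the midpoint, and these two places can be set side by side. For the carbon-carbon bond, C8-C6 reaches half of its change at 35% of the stretch of the path in which the bonds change. For the carbon-oxygen bond, O2-C5 reaches half of its change at 59% of that stretch. As for the order of the two, along the path O2-C5 lags behind C8-C6.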